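What changes in `[OH:7][CH2:9][CH3:8].ON[CH:3]=[CH2:1]>>[O:7]=[CH2:9].ON[CH:3]([CH3:1])[CH3:8]`, and what correction does its barrier take?

Six atoms form the ring at the saddle point, H7, O7, C9, C8, C3 and C1, and every bond that changes lies in it. The steps classed with this one are steps that start from two molecules, taken from a public data set and computed anew; they share one pattern of bonds with it: a carbon-carbon bond forms, a carbon-hydrogen bond forms, a carbon-carbon bond breaks, a hydrogen-oxygen bond breaks, a carbon-oxygen single bond becomes a double bond and a carbon-carbon double bond becomes a single bond. In the steps of one class the same bonds change and the same ones share an atom; the members have at most 10 non-hydrogen atoms.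

Take the two molecules in turn. One is ethanol: O7 is the hydroxyl oxygen and carries H7, C9 is the methylene carbon bound to O7, and C8 is the methyl carbon on C9. The other is a hydroxylamine with a vinyl group on its nitrogen: C3 is the vinyl carbon bound to that nitrogen and carries one hydrogen, and C1 is the methylene end of the double bond. On the ethanol side, O7-H7 breaks, C9-C8 breaks, and C9-O7 rises to a double bond. On the vinyl side, C3-C1 drops to a single bond. Two new bonds link the molecules: H7-C1 forms and C8-C3 forms. What is new in the products is this: C9 and O7 are now formaldehyde, with two hydrogens on C9, and C3 now bears two methyl groups, C1 and C8, which makes an isopropyl group on the nitrogen of the hydroxylamine.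

One level throughout, B3LYP-D3(BJ)/def2-SVP, geometries and harmonic frequencies included; 298.15 K, ideal gases at 1 atm each; in this class two molecules meet at the saddle point; each barrier is taken from the separated molecules. From electronic to Gibbs free energy a barrier adds three changes: zero-point energy, thermal enthalpy, and entropy times minus the temperature. In electronic energy the barrier is 65.4 kcal/mol, in free energy 74.7 kcal/mol: this step's correction comes to +9.3 kcal/mol. The entropy term alone comes to +11.7 kcal/mol: at the saddle point two molecules move as one unit, and free motion has turned into vibration. 67 steps counted for the class: a median correction of +9.3 kcal/mol, four in five between +7.6 kcal/mol and +10.8 kcal/mol; this step's correction lies inside that range. On a further step of the class add 9.3 kcal/mol to the electronic barrier and keep a margin of 1.7 kcal/mol: that held in at least four of five counted steps. Checked on this step itself: 74.7 kcal/mol from the rule, 74.7 kcal/mol from the calculation, a distance of 0.0 kcal/mol, inside the margin. B3LYP-D3(BJ)/def2-SVP puts this step's electronic barrier too low: on the same geometries ωB97M-V/def2-TZVP gives 76.0 kcal/mol.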